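The reactant end of the path holds the sulfide `C[S:2]CC1CCC1` and the alkyl halide `COC(=O)[CH2:3][Cl:5]`, each with its bonds as drawn. The whole step as drawn is `C[S:2]CC1CCC1.COC(=O)[CH2:3][Cl:5]>>COC(=O)[CH2:3][S@@+:2](C)CC1CCC1.[Cl-:5]`. The step drawn here, read from left to right, is a bimolecular alkylation of a sulfide by an alkyl halide to a sulfonium salt.

The ring in the sulfide has four carbon atoms and hangs on a methylene group. S2 binds that methylene and a methyl group. C3 is a methylene carbon with the ester group on one side and Cl5 on the other. On the right of the arrow S2 bears three carbon groups and a positive formal charge, and Cl5 stands alone as chloride with a negative one. C3 has four neighbours on each side of the arrow: two hydrogens, the ester carbon, and Cl5 on the left or S2 on the right. Two bonds change: S2-C3 forms and C3-Cl5 breaks. The ring, the methyl group and the ester group keep their drawn bonds on both sides.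

Now to the path itself, where energies and bonds both come in: what follows is electronic energy at B3LYP-D3(BJ)/ma-def2-SVP (with p functions on hydrogen) in a conductor-like polarizable continuum model of acetonitrile wherever nothing else is named, with each barrier counted from the complex of the two partners; the geometries were optimised in that medium too. By bond order is meant the Wiberg bond order in the IAO basis, by charge the IAO charge. The path has a single stage. S2, C3 and Cl5 are the three atoms to keep in view from here on.

How far from C3 do S2 and Cl5 stand on the climb, and what bond orders do S2-C3 and C3-Cl5 carry there? 25% into the stretch of the path in which the bonds change, the electronic energy at B3LYP-D3(BJ)/ma-def2-SVP (with p functions on hydrogen) in a conductor-like polarizable continuum model of acetonitrile stands at 9.9 kcal/mol above the complex of the two partners; S2-C3 is 2.66 Å long (bond order 0.18), C3-Cl5 is 2.12 Å long (0.69).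

Where does the transition state lie? The transition state lies at 46% of the stretch of the path in which the bonds change.

How far have the bond changes come there? Judged by how far the bond changes have come at the transition state, 47% on average (under 40% early, over 60% late), the transition state is central; the per cent of the stretch says where it lies on the way, which is another measure.

How high does the transition state stand? The calculation finds a barrier of 13.0 kcal/mol in electronic energy above the complex of the two partners at B3LYP-D3(BJ)/ma-def2-SVP (with p functions on hydrogen) in a conductor-like polarizable continuum model of acetonitrile. Beside it stands a barrier of 21.4 kcal/mol in electronic energy above the complex of the two partners at ωB97M-V/def2-TZVP//B3LYP-D3(BJ)/ma-def2-SVP (with p functions on hydrogen) in a conductor-like polarizable continuum model of acetonitrile.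

And on the other side of the transition state, what lengths and bond orders do S2-C3 and C3-Cl5 have? 73% into the stretch of the path in which the bonds change, the electronic energy at B3LYP-D3(BJ)/ma-def2-SVP (with p functions on hydrogen) in a conductor-like polarizable continuum model of acetonitrile stands at 7.6 kcal/mol above the complex of the two partners; S2-C3 is 2.18 Å long (bond order 0.70), C3-Cl5 is 2.61 Å long (0.16).

The point at 73% of that stretch is not the path's end: its energy stands 14.1 kcal/mol above the minimum at the product end of the path. The calculation gives a reaction energy of -6.5 kcal/mol in electronic energy between the minima at the two ends of the path at B3LYP-D3(BJ)/ma-def2-SVP (with p functions on hydrogen) in a conductor-like polarizable continuum model of acetonitrile.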